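`C1CCC(/[CH:1]=[CH:4]\[O:9][CH2:7][CH:6]=[CH2:3])C1`

A cyclopentyl ring sits on C1 of the reacting chain, and hydrogens fill every other open position on the carbons of that chain, in the reaction `C1CCC(/[CH:1]=[CH:4]\[O:9][CH2:7][CH:6]=[CH2:3])C1>>C1CCC([C@H:1]([CH2:3][CH:6]=[CH2:7])[CH:4]=[O:9])C1`. As drawn, from left to right, this step is a Claisen-type [3,3]-sigmatropic rearrangement of an allyl vinyl or allyl aryl ether, sulfide or amine. The reactant is an ether whose oxygen, O9, carries two unsaturated arms. On one side stands the vinyl unit: C4 is bonded to O9 and doubly bonded to C1, and each of these two carbons bears one hydrogen. C1 also bears the cyclopentyl ring, a saturated ring of five carbons attached through one of them. The double bond between C1 and C4 is drawn with the cyclopentyl ring and O9 on the same side. On the other side of the oxygen stands the allyl unit: C7 is a methylene group bonded to O9, C6 bears one hydrogen, and C3 is the methylene end of the double bond between C6 and C3. The reacting atoms make up an open chain that runs C1, C4, O9, C7, C6, C3, and its two ends share no bond in the reactant. In this step C1-C3 forms and O9-C7 breaks. C4-O9 rises to a double bond, and C7-C6 rises to a double bond. C1-C4 drops to a single bond, and C6-C3 drops to a single bond. At the saddle point the reacting atoms form a ring of six atoms, a chair. What is new in the product is an aldehyde at C4 and a stereocentre at C1, drawn in one configuration, which bears hydrogen, the cyclopentyl ring, the aldehyde carbon and the allyl chain, attached through C3, with C7 now the methylene end of that chain. Electronic energies in the gas phase, barriers from the reactant at its lowest located minimum; both levels on geometries from B3LYP-D3(BJ)/def2-SVP. At B3LYP-D3(BJ)/def2-SVP this step's barrier is 25.4 kcal/mol, at B3LYP-D3(BJ)/def2-TZVP 24.3 kcal/mol: a move by -1.1 kcal/mol. That move has a median of -1.3 kcal/mol in its class (2,091 steps computed alike) and runs from -2.2 kcal/mol to -0.1 kcal/mol in eight of ten: this step lies inside that span. In eight of ten or more of these steps the class's median, added to the barrier at B3LYP-D3(BJ)/def2-SVP, gave the barrier at B3LYP-D3(BJ)/def2-TZVP to within 1.2 kcal/mol: on a next step of the class computed alike allow for that much. This step's own sum, 24.1 kcal/mol, misses its barrier at B3LYP-D3(BJ)/def2-TZVP by 0.2 kcal/mol: within the allowance.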